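A: On seeing `c1cc2ccc(OC/C=C(\C)C[C@@H]3CC(=C)C(=O)O3)[c:5](c2oc1=O)[O-:1].c1c(F)ccc(c1)[CH2:8][Br:3]>>o1c(=O)ccc2ccc([c:5]([O:1][CH2:8]c3ccc(cc3)F)c12)OC/C=C(/C[C@@H]1CC(=C)C(=O)O1)C.[Br-:3]` the forecaster pictured O1 attacking C8 from the side opposite Br3. The change drawn is a substitution of halide by an aryloxide.

B: What can be read off the drawing?

A: O1 carries the formal negative charge and is bonded to ring carbon C5. C8 is the methylene carbon that bears Br3 and the fluorophenyl ring. As drawn, O1-C8 forms and C8-Br3 breaks.

B: What would decide the height of the barrier?

A: The forecaster assumed that a real barrier would remain after the partners had come together. The forecaster reasoned that O1 would be only a moderately strong nucleophile, with its charge spread into the ring system and, it wrongly supposed, the lactone carbonyl; O1 is meta to the fused lactone's alkene, so resonance spreads the charge only into the benzene ring. On the forecaster's reasoning, losing the delocalisation should raise the barrier.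

B: And on the other side?

A: The forecaster thought the benzylic carbon a very good centre for attack, since the aryl ring should stabilise the transition state. Bromide should be a good leaving group. The forecaster judged the barrier from that balance.

B: What would the transition state look like?

A: The forecaster expected a step only moderately exergonic. It reasoned that the transition state should be somewhat early to central. The forecaster pictured C8-Br3 stretched and O1-C8 still long.

B: Now the numbers. Where do they come from?

A: The source of both geometries and energies is the neural network potential OrbMol v2. The scale is gas-phase free energy (298 K and 1 atm, Grimme's treatment of low modes), from the complex of the two partners, unless said otherwise.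

B: What is the barrier?

A: The computation returns a 15.4 kcal/mol barrier. The blind forecast of 13.0 kcal/mol for the barrier lies 2.4 kcal/mol under the calculated value. The path was traced from one initial conformer.

B: How do the bonds look at the transition state?

A: First the convention: bond orders (Wiberg) and charges are from GFN2-xTB. The saddle point shows O1-C8 with a bond order of 0.29 in the transition state and C8-Br3 with a bond order of 0.46. Beside them stands C5-O1 with a bond order of 1.32.

B: Where has the charge gone?

A: The substrate has given up charge at the saddle point, and the fluorobenzyl bromide has taken up charge at the saddle point.

B: What is the angle at C8?

A: The optimised structure shows an angle O1-C8-Br3 of 166° in the transition state.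

B: And the breaking bond, in lengths?

A: The reactants have C8-Br3 measuring 1.98 Å at the start of the path. The saddle point has a C8-Br3 distance of 2.51 Å at the saddle point. The forecast of 2.33 Å for C8-Br3 is 0.18 Å shorter than the calculated value.

B: The new bond?

A: The product has an O1-C8 distance of 1.45 Å at the end of the path. The computed saddle point has O1-C8 of length 2.03 Å in the transition state. The forecast of 2.03 Å for O1-C8 is exactly the calculated value. The potential approximates ωB97M-V in def2-TZVPD.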